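`COc1cccc(C[S@@H+:2][Si-:3](C)C)c1`

The drawing puts the groups at the two reacting atoms, S2 and Si3, in plain view: `COc1cccc(C[S@@H+:2][Si-:3](C)C)c1>>COc1cccc(C[S:2][SiH:3](C)C)c1`. The step drawn here, read from left to right, is a shift of a hydrogen from sulfur to silicon in the Lewis adduct of a silylene with a single thiol molecule, the second half of the insertion into the S-H bond, computed in the gas phase.

In the reactant, S2 carries three groups: H2, a methylene group and Si3. It also bears a formal positive charge, and the drawing marks it as a stereocentre. The methylene group ties S2 to a benzene ring, and a methoxy group sits on that ring, meta to the methylene arm. Si3 carries two methyl groups and S2, has no hydrogen on it, and bears a formal negative charge. The two charged atoms are direct neighbours, joined by the single bond Si3-S2. H2 and Si3 are both bonded to S2, and the hydrogen passes from one end of Si3-S2 to the other, from the positive atom to the negative one. One bond breaks, S2-H2, and one forms, Si3-H2. In the neutral product, S2 bears the methylene group and Si3 with no formal charge, and Si3 now bears the former H2 beside its two methyl groups and S2, also with no formal charge.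

Both barriers count from the reactant at its lowest located minimum, at B3LYP-D3(BJ)/def2-SVP, with geometries and harmonic frequencies of that level, as an ideal gas at 298.15 K and 1 atm; in this class one molecule passes through the saddle point. A free energy of activation holds more than the electronic barrier: the changes in zero-point energy and thermal enthalpy, and the entropy change times minus the temperature. In free energy the barrier of this step reads 7.7 kcal/mol, in electronic energy 9.9 kcal/mol: they differ by the correction, -2.2 kcal/mol. 141 steps of the class are counted: their median correction is -2.2 kcal/mol, and four of five run from -2.8 kcal/mol to -1.7 kcal/mol; this step's correction lies inside that range. Once 2.2 kcal/mol was taken off, the electronic barrier came within the margin, 0.6 kcal/mol, of the barrier in free energy in at least four of five counted steps; estimate a further step likewise. On this step the rule predicts 7.7 kcal/mol, the calculation finds 7.7 kcal/mol, 0.0 kcal/mol away, inside the margin.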